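`CC[N+:9](=[CH2:7])[O-:3].COC(OC)[C:6]#[CH:2]`

What happens to the barrier and the transition state of this ring closure when the group on N9 is changed from ethyl to (methoxycarbonyl)methyl?

Both reactions bring the same alkyne, `C#CC(OC)OC`, to the same three-atom unit of C7, N9 and O3, as drawn for the ethyl member: `CC[N+:9](=[CH2:7])[O-:3].COC(OC)[C:6]#[CH:2]>>CC[N:9]1[CH2:7][CH:2]=[C:6](C(OC)OC)[O:3]1`. The alkyne has a hydrogen on C2 and a dimethoxymethyl group on C6. In both reactions, C7-C2 and O3-C6 are the two new bonds, C7-N9 drops to a single bond, C2-C6 drops from a triple to a double bond, and the ring that closes holds N9, C7, C2, C6 and O3.

The one difference lies on N9, as the second reactant of the other member shows: `[CH2:7]=[N+:9]([O-:3])CC(=O)OC`. The carbon bound to N9 is a methylene group in both members. It carries a methyl group in the ethyl member and an ester group in the other. N9 itself takes on no new bond, and it stands next to C7 and O3, the two atoms of the unit that do. How high is the barrier in each member, how long is each new bond at the transition state, and where does each reaction end?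

Energies need a convention: unless the sentence names something else, read every energy as electronic energy at ωB97M-V/def2-TZVP on geometries from B3LYP-D3(BJ)/def2-SVP in the gas phase and every barrier as measured from the separated molecules. For the barrier, the calculation gives this result: going from the (methoxycarbonyl)methyl member to the ethyl member raises the barrier in electronic energy above the separated molecules at ωB97M-V/def2-TZVP//B3LYP-D3(BJ)/def2-SVP in the gas phase by 2.4 kcal/mol, from 8.6 kcal/mol to 11.0 kcal/mol.

The transition states come next, and here by bond order is meant the Wiberg bond order in the IAO basis, by charge the IAO charge, at B3LYP-D3(BJ)/def2-SVP. In the calculation, the transition state is early in both members. O3 is bound to N9, and O3-C6 is the new bond to take up now. At this bond, O3-C6 at the transition state of the ethyl member, 2.13 Å, is shorter than that bond at the transition state of the (methoxycarbonyl)methyl member, 2.17 Å. C7 is also bound to N9, and C7-C2 is the other new bond to examine. The optimised (methoxycarbonyl)methyl structure has C7-C2 at 2.18 Å and O3-C6 at 2.17 Å at the transition state of the (methoxycarbonyl)methyl member, and the ethyl structure has C7-C2 at 2.18 Å and O3-C6 at 2.13 Å at the transition state of the ethyl member. Set side by side, the two members are about the same in the C7-C2 distance, the charge on C7, the charge on O3, the charge on C2 and the charge on C6, all at the transition state.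

Where does each step end? Between the two sides of each reaction, the reaction energy in electronic energy between the separate, relaxed molecules of the two sides at ωB97M-V/def2-TZVP//B3LYP-D3(BJ)/def2-SVP in the gas phase for the ethyl member, -52.5 kcal/mol, is higher than that for the (methoxycarbonyl)methyl member, -55.4 kcal/mol.

Turning back to the barrier, the barrier in electronic energy above the separated molecules at B3LYP-D3(BJ)/def2-SVP in the gas phase for the ethyl member, 5.4 kcal/mol, is higher than that for the (methoxycarbonyl)methyl member, 2.3 kcal/mol.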